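`C[c:4]1[n:11][cH:5][cH:7][n:9][n:1]1.C[C:10](C)=[CH2:2]>>C[C@:4]12[N:11]=[CH:5][C@H:7]([N:9]=[N:1]1)[CH2:2][C:10]2(C)C`

`C[c:4]1[n:11][cH:5][cH:7][n:9][n:1]1.CS[C:10](C)=[CH2:2]>>CS[C@@:10]1(C)[C@:4]2(C)[N:11]=[CH:5][C@@H:7]([N:9]=[N:1]2)[CH2:2]1`

The pair shown is made of two reactions of a single class: each time, from left to right as drawn, a Diels-Alder reaction of an azine with an alkene or allene.

Both reactions start from the same azine, a six-membered ring holding three nitrogens. Read around the ring, its atoms are C4, N11, C5, C7, N9 and N1, and C4 carries a methyl group. Beside it on the left-hand side stands an alkene with a methylene end, C2, double-bonded to C10. In the methyl member C10 carries two methyl groups; in the methylthio member it carries one methyl group and one methylthio group, attached through sulfur. The right-hand side of each reaction is one molecule, a bridged cage. Two bonds form, C4-C10 and C7-C2, with C4 and C7 as the bridgeheads of the cage. No bond is lost outright. C10-C2 drops to a single bond. N1-N9 and N11-C5 each rise to a double bond. C4-N1, C4-N11, N9-C7 and C5-C7 each drop to a single bond. The one group changed from member to member is the methyl or methylthio group on C10. On the left-hand side it sits directly on an alkene carbon whose bonds change; on the right-hand side it sits on that same atom, now bonded to C4.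

A difference of 1.0 kcal/mol or less is too close to call; above that, the lower reaction energy is the more negative or less positive one; at neither level is a structure relaxed again: reactants and products stand as optimised at B3LYP-D3(BJ)/def2-SVP; what is compared throughout is the electronic reaction energy in the gas phase; one definition serves both members: right-hand side less left-hand side, taken between the separate, relaxed molecules of the two sides.

At B3LYP-D3(BJ)/def2-SVP the methyl member shows a reaction energy of -11.2 kcal/mol, the methylthio member one of -9.7 kcal/mol, so that the methyl member lies 1.5 kcal/mol lower.

At B3LYP-D3(BJ)/def2-TZVP the reaction energy of the methyl member is -5.3 kcal/mol and that of the methylthio member -2.6 kcal/mol: a difference of 2.7 kcal/mol, and the methyl member lies lower.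

On paper, the methylthio member's reaction forwards and the methyl member's backwards add up to an exchange, whose energy is the methylthio member's reaction energy less the methyl member's.

The shifts from B3LYP-D3(BJ)/def2-SVP to B3LYP-D3(BJ)/def2-TZVP are +5.9 kcal/mol (the methyl member) and +7.1 kcal/mol (the methylthio member); that takes the difference from +1.5 kcal/mol to +2.7 kcal/mol: a change of 1.2 kcal/mol.

From 277 reactions of this class 319 pairs were formed and counted: a pair's difference changes by a median of 0.6 kcal/mol, against 5.9 kcal/mol for a reaction energy alone, both as sizes; in eight pairs out of ten the change is 1.2 kcal/mol or less; ranking is possible at B3LYP-D3(BJ)/def2-SVP for 233 pairs: at B3LYP-D3(BJ)/def2-TZVP the ranking comes out the same in 206, opposite in none, too close to call in 27; this pair is one of the pairs counted for the class.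

If a pair is a new one of this class, no correction is applied: the difference at B3LYP-D3(BJ)/def2-SVP is taken over at B3LYP-D3(BJ)/def2-TZVP, and eight times out of ten that misses by 1.2 kcal/mol or less; of the 233 ranked pairs the ranking survives in 206; single reaction energies are shifted at least twice as much, 5.9 kcal/mol against 0.6 kcal/mol in the median; the 1.2 kcal/mol reflects how the differences scatter, not how accurate either level is.

Held against that rule, this pair's difference changes by 1.2 kcal/mol, within the rule's 1.2 kcal/mol; at B3LYP-D3(BJ)/def2-SVP as at B3LYP-D3(BJ)/def2-TZVP, the lower reaction energy belongs to the methyl member.

How often such an estimate holds was counted on some computed cases of the class; for further cases it may hold less often.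

The reaction energies are better taken from ωB97M-V/def2-TZVP, which on the same geometries gives -15.6 kcal/mol for the methyl member and -12.8 kcal/mol for the methylthio member.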